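Which bonds change in the ring of six reacting atoms at the saddle point of the step `[H]/[N:6]=[CH:5]\C(=C)[C:3](C)([OH:2])[CH:9]=C>>C=C([CH:5]([NH2:6])[CH:9]=C)[C:3](C)=[O:2]`? A carbon-carbon bond forms, a hydrogen-nitrogen bond forms, a carbon-carbon bond breaks, a hydrogen-oxygen bond breaks, a carbon-oxygen single bond becomes a double bond and a carbon-nitrogen double bond becomes a single bond: this step and the other members of its class, steps that start from one molecule, taken from a public data set and computed anew, share this pattern of bonds. In the steps of one class the same bonds change and the same ones share an atom; the members have at most 10 non-hydrogen atoms. That ring consists of O2, H2, N6, C5, C9 and C3, in this sequence. The reactant is an open-chain molecule built on one alkene carbon, which bears a terminal methylene through its double bond and stands between C3 and C5. C5 is an imine carbon: it bears one hydrogen and is double-bonded to N6, and N6 bears one hydrogen of its own. C3 is a tertiary alcohol carbon: it bears a methyl group, the hydroxyl oxygen O2 with its hydrogen H2, and the vinyl carbon C9. C9 bears one hydrogen and is double-bonded to a terminal methylene. In the step, C3-C9 breaks and C5-C9 forms. O2-H2 breaks and N6-H2 forms. C3-O2 rises to a double bond, and C5-N6 drops to a single bond. The product is an open-chain amino ketone: C3 is now a carbonyl carbon, and C5 now bears an amino group and the vinyl group. The two barriers told here count from the minimum at the reactant end of the path; in this class one molecule passes through the saddle point; all at B3LYP-D3(BJ)/def2-SVP in the gas phase, the geometries and harmonic frequencies too. The energy that vibrations keep at absolute zero, the zero-point energy, differs between starting point and saddle point: that difference is added to the electronic barrier. -3.6 kcal/mol: that is the correction of this step, whose barrier is 75.5 kcal/mol in electronic energy and 71.9 kcal/mol with zero-point energy. In the 30 steps counted for this class the median correction is -3.0 kcal/mol, four in five from -4.1 kcal/mol to -2.1 kcal/mol; this step's correction lies inside that range. On a further step of the class take 3.0 kcal/mol off the electronic barrier and keep a margin of 1.1 kcal/mol: that held in at least four of five counted steps. 75.5 kcal/mol less 3.0 kcal/mol leaves 72.5 kcal/mol; computed: 71.9 kcal/mol; the gap, 0.6 kcal/mol, lies inside the margin.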